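The ring to keep in mind belongs to the step `Fc1cccc([C:5]#[N+:1][O-:2])c1.O=C[C:9](Cl)=[CH2:6]>>O=C[C@:9]1(Cl)[C:5](c2cccc(F)c2)=[N:1][O:2][CH2:6]1`: at the saddle point the reacting atoms C5, N1, O2, C6 and C9 form a ring of five atoms. At the saddle point in the calculation, the aldehyde's carbonyl group is s-cis to the reacting C9-C6 double bond.

Start on the left with `[O-:2][N+:1]#[C:5]c1cccc(F)c1`. An aryl ring bears C5 and, meta to it, a fluorine. C5 is triple-bonded to N1, and N1 is single-bonded to O2, with a formal plus charge on N1 and a formal minus charge on O2. That chain of three atoms is the part of this molecule that reacts.

The other reactant is `[CH2:6]=[C:9](Cl)C=O`, a compound of three carbons. C6 is a methylene end, double-bonded to C9, and C9 bears a chlorine and an aldehyde group.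

Which end goes where? C5 meets C9, the carbon with the chlorine and the aldehyde group, and O2 meets C6, the methylene end. So two bonds form in the same step, C5-C9 and O2-C6. C5-N1 drops to a double bond and C9-C6 drops to a single bond. O2-N1 is drawn single on both sides of the arrow.

Nothing leaves: every atom of both reactants ends up in `O=C[C@@:9]1(Cl)[CH2:6][O:2][N:1]=[C:5]1c1cccc(F)c1`. The new heterocycle in that drawing has five ring atoms, in the sequence O2, C6, C9, C5, N1. N1 and O2 carry no formal charge there. The aryl ring and its fluorine stay on C5. The chlorine and the aldehyde group stay on C9, which now bears four different groups and is a stereocentre, and the product is drawn as one enantiomer.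

No structure was relaxed in a solvent: each number there rests on single points at the gas-phase geometries and is set against the gas phase; energies are electronic, at B3LYP-D3(BJ)/def2-SVP, the barrier counted from the complex of the two partners; 0.5 kcal/mol or less counts as about the same. The calculation gives this step a barrier of 15.8 kcal/mol in the gas phase. With the conductor-like model, acetonitrile raises the barrier by 0.3 kcal/mol; toluene raises it by 0.1 kcal/mol: both count as about the same as in the gas phase. With SMD, acetonitrile raises the barrier by 0.3 kcal/mol; toluene raises it by 0.4 kcal/mol: both count as about the same as in the gas phase. For each solvent the two continuum models, the conductor-like one and SMD, give barriers within 0.5 kcal/mol of each other. By charge is meant the IAO charge. The labelled atoms are, as drawn, C5, N1 and O2 of the chain on the aryl ring and C9 and C6 of the carbon-carbon double bond; at them C5-C9 and O2-C6 form, C5-N1 drops to a double bond and C9-C6 drops to a single bond. At the transition state the labelled atoms bear 0.15 e less charge, signs aside, than at the reactant end of the path. Of every 100 steps computed alike whose labelled atoms bear over 0.10 e less charge, signs aside, at the transition state, acetonitrile in the conductor-like model lowers the barrier in 31, leaves it about the same in 36 and raises it in 33: this step is one of the 36 with about the same barrier; in SMD acetonitrile leaves this step's barrier about the same.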